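Which bonds have to be made and broken in `FC(F)(F)C=[C:8]=[O:7].C[C:4](F)=[C:1]=O>>C[C@:4]1(F)/[C:8](=C/C(F)(F)F)[O:7][C:1]1=O`? Two bonds form, C4-C8 and C1-O7. No bond breaks outright: C4-C1 drops to a single bond, and C8-O7 drops to a single bond.

Where do these atoms sit in the two reactants? Both reactants are ketenes, each a row of two carbons and an oxygen joined by cumulated double bonds. In `FC(F)(F)C=[C:8]=[O:7]`, C8 is the central carbon, double-bonded to O7 on one side and, on the other, to a carbon that carries a hydrogen and the trifluoromethyl group. In `C[C:4](F)=[C:1]=O`, C1 is the central carbon, double-bonded to its own oxygen and to C4, and C4 carries a fluorine and a methyl group.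

What does each new bond join? C4-C8 is the new bond from the outer carbon of the methyl-bearing ketene to the central carbon of the trifluoromethyl-bearing ketene. C1-O7 is the new bond from the central carbon of the methyl-bearing ketene to the oxygen of the other ketene.

What do these bonds close? C4 is joined to C1, C1 to O7, O7 to C8 and C8 back to C4, so a ring closes. The product `C[C@@:4]1(F)[C:1](=O)[O:7]/[C:8]1=C\C(F)(F)F` has a four-membered ring of three carbons and one oxygen. Each ketene gives two ring atoms: C4 and C1 from one, C8 and O7 from the other.

Which atoms stand outside the change? The fluorine and the methyl group stay on C4, which now carries four different groups and is drawn with a defined configuration. C1 keeps the double bond to its own oxygen, and that carbonyl group stands in the ring beside O7. C8 keeps a double bond to the carbon with the trifluoromethyl group, and this double bond lies outside the ring.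

How high is the barrier for this step, and how far does it differ from one setting to the next?

Each number in a solvent rests on single points at the gas-phase geometries, in electronic energy at B3LYP-D3(BJ)/def2-SVP, and is set against the gas phase; the barrier is counted from the complex of the two partners; up to 0.5 kcal/mol counts as about the same. For the two ketenes the calculation finds a barrier of 14.3 kcal/mol in the gas phase. Acetonitrile lowers the barrier by 6.4 kcal/mol in the conductor-like model and lowers it by 6.2 kcal/mol in SMD. Toluene lowers the barrier by 3.4 kcal/mol in the conductor-like model and lowers it by 2.8 kcal/mol in SMD. Acetonitrile leaves the barrier 3.0 kcal/mol below where toluene leaves it, both in the conductor-like model.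

The charges are IAO charges. The labelled atoms as drawn are C1, C4, C8 and O7: at them C4-C8 forms, C1-O7 forms, C4-C1 drops to a single bond and C8-O7 drops to a single bond. At the transition state the labelled atoms bear 0.34 e more charge, signs aside, than at the reactant end of the path. Take 100 steps computed alike whose labelled atoms bear over 0.10 e more charge, signs aside, at the transition state: acetonitrile in the conductor-like model lowers the barrier in 64 of them, leaves it about the same in 21 and raises it in 15; this step is among the 64 with the lower barrier; in SMD acetonitrile lowers this step's barrier.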